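What could the forecaster see? It saw the two structures, the bonds that change, the level and the medium. What stayed hidden was every number of the calculation: each energy, each length, each charge. The reaction as drawn is `c1ccc([N+:5](=[CH2:3])[O-:4])cc1.FC(F)(F)C[C:8]#[CH:2]>>FC(F)(F)C[C:8]1=[CH:2][O:4][N:5](c2ccccc2)[CH2:3]1`. The step drawn here, read from left to right, is a 1,3-dipolar cycloaddition of a nitrone to an alkyne. Partner A is `[CH2:3]=[N+:5]([O-:4])c1ccccc1`, which bears C3, O4 and N5, and partner B is `[CH:2]#[C:8]CC(F)(F)F`, which bears C2 and C8. Reading the drawing, two bonds form, C3-C8 and O4-C2, and the product holds a ring of five atoms. The triple bond C8-C2 ends as a double bond, and C3-N5 drops to a single bond. The phenyl group stays on N5, and the trifluoromethyl group stands one methylene away from C8.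

What can be reasoned from that much? The forecaster reasoned that the phenyl group would temper the nitrone slightly. It argued that the trifluoromethyl group would polarize the alkyne and help the nitrone carbon engage. The forecaster judged that joining C3 to the substituted carbon C8 would cost some energy. It inferred one figure for the barrier from these effects. The forecaster expected the substituent on C8 to stretch C3-C8, and it expected both forming bonds to end up close in length, with C3-C8 marginally the longer. The forecaster concluded that a linear and stiff alkyne and an exothermic outcome would make the transition state early.

Each of these claims needs its own test. What has to be pinned down is where the saddle point lies. The optimised structure has C3-C8 at 2.22 Å at the transition state, and the forecast of 2.22 Å for C3-C8 is exactly the calculated value and counts as a hit. The other new bond stands at O4-C2 at 2.14 Å, and the forecast of 2.16 Å for O4-C2 is 0.02 Å longer than the calculated value and counts as a hit. For scale, take C3-C8 at 1.51 Å at the product end of the path and O4-C2 at 1.35 Å.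

Is this structure a saddle point, and what moves in it? The calculation finds a single imaginary frequency of 398i cm-1. Of the stretching of the two forming bonds in the imaginary mode, C3-C8 makes up 65%.

Lengths leave open how much bonding exists at those distances, and that calls for a second measure. Charges are IAO charges and bond orders are Wiberg bond orders in the IAO basis, at B3LYP-D3(BJ)/def2-SVP. In those terms the new bonds carry a bond order of 0.32 for C3-C8 at the transition state and a bond order of 0.30 for O4-C2. The bonds of the partners stand at a bond order of 1.38 for C3-N5, a bond order of 2.52 for C8-C2 and a bond order of 1.23 for N5-O4. How far along the path does that put the new bonds? C3-C8 has covered 32% of the way to its product bond order, and O4-C2 has covered 27% of the way to its product bond order. On average the two forming bonds stand at 29% of their change in bond order. The blind forecast that the transition state would be early holds: the saddle point is early.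

Does charge pass between the partners on the way there? Partner A has given up 0.04 e of charge at the transition state, and partner B has taken up 0.04 e of charge at the transition state. The nitrone carbon shows -0.25 e on C3 at the reactant end of the path beside -0.19 e on C3 at the transition state. The oxygen shows -0.52 e on O4 at the reactant end of the path beside -0.43 e on O4 at the transition state.

What does it cost to reach this shape? An energy scale has to be fixed before that can be asked. Unless something else is named, an energy here is an enthalpy at PBE0-D3(BJ)/def2-TZVP on geometries from B3LYP-D3(BJ)/def2-SVP in the gas phase and a barrier is counted from the separated molecules. The electronic distortion energy of partner A at B3LYP-D3(BJ)/def2-SVP in the gas phase, 9.2 kcal/mol, and that of partner B, 9.9 kcal/mol, are about the same. Set against that cost stands an electronic interaction energy of -14.7 kcal/mol between the two distorted partners at the transition state at B3LYP-D3(BJ)/def2-SVP in the gas phase. The 9.2 kcal/mol of electronic energy to distort partner A, the 9.9 kcal/mol of electronic energy to distort partner B and the electronic interaction energy of -14.7 kcal/mol between them add up to the barrier of 4.4 kcal/mol in electronic energy above the separated molecules at B3LYP-D3(BJ)/def2-SVP in the gas phase.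

Does a surrounding medium alter the picture? Going from the gas phase to the SMD (solvation model based on density) continuum model of toluene at B3LYP-D3(BJ)/def2-SVP, in electronic energy, raises the barrier, counted from the separated molecules, by 1.6 kcal/mol. Going from the gas phase to the SMD (solvation model based on density) continuum model of acetonitrile at B3LYP-D3(BJ)/def2-SVP, in electronic energy, raises the barrier, counted from the separated molecules, by 2.4 kcal/mol.

And the whole step, from one side of the arrow to the other? The calculation gives a reaction energy of -53.6 kcal/mol between the separate, relaxed molecules of the two sides, in enthalpy at PBE0-D3(BJ)/def2-TZVP//B3LYP-D3(BJ)/def2-SVP in the gas phase.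

What remains is the height of the barrier, and how much that height depends on the method. Level after level on the same structures (the saddle point and the minima on both sides, from B3LYP-D3(BJ)/def2-SVP), the barrier in enthalpy above the separated molecules in the gas phase reads 5.3 kcal/mol at B3LYP-D3(BJ)/def2-SVP, 5.0 kcal/mol at B3LYP-D3(BJ)/6-31G(d), 10.6 kcal/mol at B3LYP-D3(BJ)/def2-TZVP, 8.2 kcal/mol at ωB97X-D/def2-SVP and 8.8 kcal/mol at PBE0-D3(BJ)/def2-TZVP. The blind forecast of 17.0 kcal/mol for the barrier in enthalpy above the separated molecules at PBE0-D3(BJ)/def2-TZVP//B3LYP-D3(BJ)/def2-SVP in the gas phase lies 8.2 kcal/mol over the calculated value.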